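How high is the barrier for `CC[C:9](=O)[O:2]/[C:1](C)=[N:3]/c1ccc(C#N)cc1>>CC[C:9](=O)[N:3](c1ccc(C#N)cc1)[C:1](C)=[O:2]`, and how much does that number depend on the level of theory?

Start with the bonds. N3-C9 forms and O2-C9 breaks. In the same step, C1-O2 rises to a double bond and C1-N3 drops to a single bond. Now read the structures to see what those changes mean. On the left, C9 is the carbonyl carbon of a propanoyl group and is bonded to O2. O2 is bonded to C1, and C1, which also carries a methyl group, is double-bonded to N3. N3 carries a benzene ring with a cyano group in the para position. On the right, N3 holds that ring and two carbonyl carbons, C1 and C9, and O2 has become the carbonyl oxygen on C1. The propanoyl group has moved from oxygen to nitrogen, while C1 stays bonded to both O2 and N3.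

The step drawn here, read from left to right, is a Mumm rearrangement.

The saddle point of this step and the minima on both sides were optimised at B3LYP-D3(BJ)/def2-SVP, and every other level here is a single point on those geometries. That leaves three questions. How high is the saddle point above the reactant at the geometry's own level? What do the other levels give for it? And how far does each of them stand from the geometry's own level?

For the energies, unless the sentence names something else, read every energy as electronic energy at B3LYP-D3(BJ)/def2-SVP in the gas phase and every barrier as measured from the reactant at its lowest located minimum. The calculation finds a 17.8 kcal/mol barrier above the reactant at its lowest located minimum, in electronic energy at B3LYP-D3(BJ)/def2-SVP in the gas phase for this step. A second functional on the same basis set gives a 17.9 kcal/mol barrier above the reactant at its lowest located minimum, in electronic energy at PBE0-D3(BJ)/def2-SVP//B3LYP-D3(BJ)/def2-SVP in the gas phase. The remaining single point comes out with a 19.5 kcal/mol barrier above the reactant at its lowest located minimum, in electronic energy at B3LYP/6-31G(d)//B3LYP-D3(BJ)/def2-SVP in the gas phase.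

Next, set the product against the reactant. The geometry's own level has a reaction energy of -12.3 kcal/mol between the reactant and the product, each at its lowest located minimum, in electronic energy at B3LYP-D3(BJ)/def2-SVP in the gas phase. The single point with the second functional has a reaction energy of -12.8 kcal/mol between the reactant and the product, each at its lowest located minimum, in electronic energy at PBE0-D3(BJ)/def2-SVP//B3LYP-D3(BJ)/def2-SVP in the gas phase. The remaining single point has a reaction energy of -7.9 kcal/mol between the reactant and the product, each at its lowest located minimum, in electronic energy at B3LYP/6-31G(d)//B3LYP-D3(BJ)/def2-SVP in the gas phase.

Now take each single point against the geometry's own level, in the same order. Going from B3LYP-D3(BJ)/def2-SVP to PBE0-D3(BJ)/def2-SVP//B3LYP-D3(BJ)/def2-SVP, in electronic energy in the gas phase, moves the barrier, counted from the reactant at its lowest located minimum, by 0.1 kcal/mol: the two values count as about the same. For the remaining single point, going from B3LYP-D3(BJ)/def2-SVP to B3LYP/6-31G(d)//B3LYP-D3(BJ)/def2-SVP, in electronic energy in the gas phase, raises the barrier, counted from the reactant at its lowest located minimum, by 1.7 kcal/mol.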